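Notes to self on this step, `C[Si](C)(C)C[C@H:5](C)[C:6](=O)[CH:7]=[N+:4]=[N-:1]>>C[Si](C)(C)C[C@H:5](C)[CH:7]=[C:6]=O.[N:4]#[N:1]`. C7-N4 breaks, C5-C6 breaks, and C5-C7 forms as the new bond, while C6-C7 rises to a double bond and N1-N4 to a triple bond. N4 and N1 leave as dinitrogen, `N#N`.

Reading the reactant `C[C@@H:5](C[Si](C)(C)C)[C:6](=O)[CH:7]=[N+:4]=[N-:1]` atom by atom: C6 is the carbonyl carbon. On one side it carries C5, which bears a hydrogen, a methyl group and a trimethylsilylmethyl group. On the other side it carries C7, which bears one hydrogen and the two nitrogens. So C5 has to shift from C6 over to C7, and the silicon group stays on C5 throughout. The product `C[C@H:5]([CH:7]=[C:6]=O)C[Si](C)(C)C` then has C7 bonded to C5 and doubly bonded to C6, with the oxygen still on C6.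

What I want pinned down: how high is the climb to the saddle point, where does the count start, and what happens to the number when the level of theory changes on unchanged geometries?

Convention for these notes: energies are given in electronic energy at ωB97M-V/def2-TZVP//B3LYP-D3(BJ)/def2-SVP in the gas phase, unless something else is named, and a barrier is counted from the reactant at its lowest located minimum. The calculation places this rearrangement at a 38.9 kcal/mol barrier in electronic energy above the reactant at its lowest located minimum at ωB97M-V/def2-TZVP//B3LYP-D3(BJ)/def2-SVP in the gas phase.

Only one molecule goes in, so the count starts from a single species. Walking from the saddle point towards the reactant, the path ends in a minimum, and that minimum is a starting point of its own. Counted from there, the step has a 38.9 kcal/mol barrier in electronic energy above the minimum at the reactant end of the path at ωB97M-V/def2-TZVP//B3LYP-D3(BJ)/def2-SVP in the gas phase.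

Now the levels, side by side: what does each give for this saddle point? On the geometries optimised at B3LYP-D3(BJ)/def2-SVP, the saddle point's and those of the minima on both sides, the barrier in electronic energy above the reactant at its lowest located minimum in the gas phase comes to 47.0 kcal/mol at B3LYP-D3(BJ)/def2-SVP, 44.2 kcal/mol at B3LYP/6-31G(d), 52.3 kcal/mol at PBE0-D3(BJ)/def2-SVP and 38.9 kcal/mol at ωB97M-V/def2-TZVP.

Shifts against the geometry's own level are worth keeping too. Set against B3LYP-D3(BJ)/def2-SVP, B3LYP/6-31G(d)//B3LYP-D3(BJ)/def2-SVP lowers the barrier, counted from the reactant at its lowest located minimum, by 2.9 kcal/mol, both in electronic energy in the gas phase. Next, set against B3LYP-D3(BJ)/def2-SVP, PBE0-D3(BJ)/def2-SVP//B3LYP-D3(BJ)/def2-SVP raises the barrier, counted from the reactant at its lowest located minimum, by 5.3 kcal/mol, both in electronic energy in the gas phase.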